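Both paths start from the same pair of molecules, `Clc1ccc(/[CH:7]=[S+:5]/[O-:6])cc1` and `c1csc([C:2]#[CH:1])c1`. In the first molecule, C7 carries a hydrogen and a para-chlorophenyl ring and is double-bonded to S5, and S5 is joined to O6, giving the chain C7, S5, O6. In the other molecule, C1 and C2 are linked by a triple bond: C1 is the terminal carbon with its hydrogen, and C2 bears the thiophene ring. The ends of the chain, C7 and O6, can each bond to one carbon of the triple bond, and the product is a ring of five atoms: C7, S5, O6 and both of those carbons. There are two ways to pair these ends, and that pairing is the fork. One path runs as `Clc1ccc(/[CH:7]=[S+:5]/[O-:6])cc1.c1csc([C:2]#[CH:1])c1>>Clc1ccc([C@@H:7]2[S:5][O:6][C:2](c3cccs3)=[CH:1]2)cc1`: C7-C1 and O6-C2 form, and the product is `Clc1ccc([C@H]2C=C(c3cccs3)OS2)cc1`. This is the substituted carbon at oxygen path. The other runs as `Clc1ccc(/[CH:7]=[S+:5]/[O-:6])cc1.c1csc([C:2]#[CH:1])c1>>Clc1ccc([C@@H:7]2[S:5][O:6][CH:1]=[C:2]2c2cccs2)cc1`: C7-C2 and O6-C1 form, and the product is `Clc1ccc([C@@H:7]2[S:5][O:6][CH:1]=[C:2]2c2cccs2)cc1`. This is the substituted carbon at carbon path. On both, C7-S5 drops to a single bond and C1-C2 to a double bond. In both products S5 and O6 stay bonded and one double bond remains in the ring. The thiophene ring stands next to O6 in one product and next to C7 in the other. Three questions stay open. How far have the new bonds come at each transition state, and which of the pair has come further? How high is each barrier? What goes along with the gap between the barriers?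

At either transition state the reacting atoms form a ring of five atoms. By bond order is meant the Wiberg bond order in the IAO basis, by charge the IAO charge, at B3LYP-D3(BJ)/def2-SVP. The transition state is early in both paths. Take the path that joins O6 to C2. On average the two forming bonds stand at 30% of their change in bond order at the transition state of the substituted carbon at oxygen path, and at the transition state of the substituted carbon at oxygen path, C7-C1 is further along than O6-C2. Here C1 and C2 carry -0.23 e on C1 at the transition state of the substituted carbon at oxygen path and 0.03 e on C2. Now the path that joins O6 to C1. On average the two forming bonds stand at 29% of their change in bond order at the transition state of the substituted carbon at carbon path, and at the transition state of the substituted carbon at carbon path, O6-C1 is further along than C7-C2. Here C2 and C1 carry -0.09 e on C2 at the transition state of the substituted carbon at carbon path and -0.08 e on C1.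

The height of each barrier comes next. What follows is electronic energy at ωB97M-V/def2-TZVP on geometries from B3LYP-D3(BJ)/def2-SVP in the gas phase wherever nothing else is named, with each barrier counted from the separated molecules. From the substituted carbon at carbon path to the substituted carbon at oxygen path the barrier in electronic energy above the separated molecules at ωB97M-V/def2-TZVP//B3LYP-D3(BJ)/def2-SVP in the gas phase goes down by 1.8 kcal/mol, from 19.7 kcal/mol to 17.9 kcal/mol. With these ωB97M-V/def2-TZVP barriers, the substituted carbon at oxygen path is favoured over the substituted carbon at carbon path, of the paths computed. The levels tried divide on this verdict. The barrier in electronic energy above the separated molecules at B3LYP-D3(BJ)/def2-SVP in the gas phase on the substituted carbon at carbon path, 6.4 kcal/mol, is lower than that on the substituted carbon at oxygen path, 8.0 kcal/mol. Turning to the products, the reaction energy in electronic energy between the separate, relaxed molecules of the two sides at ωB97M-V/def2-TZVP//B3LYP-D3(BJ)/def2-SVP in the gas phase on the substituted carbon at carbon path, -52.5 kcal/mol, and that on the substituted carbon at oxygen path, -53.3 kcal/mol, are about the same.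

What sets the two transition states apart? One place to look is the balance between the forming bonds. The synchronicity at the transition state of the substituted carbon at oxygen path, 0.62, is smaller than that at the transition state of the substituted carbon at carbon path, 0.70. Another is the pair of chain ends that take up the new bonds. The charge on C7 at the transition state of the substituted carbon at carbon path, -0.29 e, is more negative than that at the transition state of the substituted carbon at oxygen path, -0.26 e. The charge on O6 at the transition state of the substituted carbon at carbon path, -0.64 e, is more positive than that at the transition state of the substituted carbon at oxygen path, -0.75 e. Does the charge on O6 at the transition state go along with the barrier here? In this pair the lower barrier in electronic energy above the separated molecules at ωB97M-V/def2-TZVP//B3LYP-D3(BJ)/def2-SVP in the gas phase goes with the more negative charge on O6 at the transition state.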